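Start with the groups on either side of the bond that turns. Which of these two molecules is harder to turn? That is your question, and the drawings begin the answer.

Take molecule A, `c1(ccccc1Cl)SC1C(=O)C[C@H](CC=1O)c1[c:6]([c:4](-[c:7]2[cH:3]ccc[c:2]2[Cl:1])[cH:8]cc1Cl)Cl`, where C7-C4 joins a benzene ring to a second benzene ring. Of the four atoms beside the axis of molecule A, C2 bears a chlorine, C3 bears a hydrogen, C6 bears a chlorine and C8 bears a hydrogen. The ring of C4 also carries, away from the axis, a ketone-bearing carbon ring with a sulfur link to a chlorinated benzene ring.

Now take molecule B, `[Cl:9][c:18]1[c:15](-[c:17]2[c:12]([Cl:11])oc(C(=O)N[C@H]3[C@@H](c4ccc(C(F)(F)F)cc4)CNC3)[cH:10]2)[n:13]([CH3:16])nc1`, where C15-C17 joins a pyrazole ring to a furan ring. Next to the axis of molecule B, C12 bears a chlorine, C10 bears a hydrogen, N13 bears a methyl group and C18 bears a chlorine. The furan ring also carries, away from the axis, an amide leading to a pyrrolidine ring, and that ring holds a benzene ring with a trifluoromethyl group.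

Both energies and geometries were produced by a neural network potential named OrbMol v2.

The pair share a single bond between rings and a chlorine on each ring beside that bond.

The step, each time, is the passage of two joined aromatic rings through one plane.

They part in the rings themselves, benzene twice against pyrazole with furan. They also part in one neighbour: where molecule A has a second hydrogen beside its axis, molecule B has its methyl-bearing nitrogen.

Now follow the labels as the rings turn. In the flat form of molecule A C2 lines up with C8, and C3 with C6. Going through the plane brings N13 of molecule B past C10 and C18 past C12. Atom by atom, each chlorine of molecule A meets a hydrogen, while molecule B sets chlorine against chlorine and methyl against hydrogen.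

Next come the geometries. At the transition state the angle between the two ring planes of molecule A comes to 2°; it is about 80° at the start and about 80° at the end. Where C2 of molecule A passes C8, Cl1···H8 closes to 2.16 Å at the saddle point. The twist about C15-C17 of molecule B reads 1° in the transition structure, against about 55° at the start and about 55° at the end. The torsion angle N13-C15-C17-C12 of molecule B is 179° in the transition state. At the saddle point, where N13 of molecule B meets C10, H16···H10 is down to 2.08 Å. Where C18 of molecule B passes C12, Cl9···Cl11 closes to 3.17 Å at the saddle. The frame around the axis can be read as well. C15-C17 of molecule B reads 1.47 Å in the transition state, against 1.46 Å at the start and 1.46 Å at the end. The angle C18-C15-C17 of molecule B moves from 131° through 134° in the transition structure to 131°.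

The potential was fitted to ωB97M-V in def2-TZVPD.

With the geometries in hand, take the energies.

Numbers mean gas-phase electronic energy, counted from the starting form.

The computation shows a climb of 23.0 kcal/mol to the saddle point for molecule A, and it gives an 8.6 kcal/mol barrier for molecule B.

One starting conformer of each molecule was followed.

The end of molecule A lies at 0.1 kcal/mol against the start, which counts as level. End minus start of molecule B is 0.7 kcal/mol, too little to call one the lower.

A single transition state was found per molecule, and more may exist.

Now return to your question.

Molecule A has the higher barrier, 14.4 kcal/mol above that of molecule B.

Keep both whole drawings in view as you read that gap.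

The molecules differ in more than the groups beside the axis.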